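Here is the step as drawn: `C[CH2:6][C@H:8](C(F)(F)F)[O:5][CH:7]=[O:1]>>C/[CH:6]=[CH:8]/C(F)(F)F.[O:5]=[CH:7][OH:1]`. The forecaster thought of a closed ring of six atoms.

The step drawn here, read from left to right, is an ester pyrolysis (syn elimination of an acid from a carboxylic or carbonic ester).

I read the atoms one by one. C8 carries the trifluoromethyl group and O5. C6 sits next to C8 and carries H6 and a methyl group. C7 joins O5 to O1, and O1 is the carbonyl oxygen. Now I commit to the changes. H6-O1 forms. H6-C6 breaks. C8-O5 breaks. That makes one bond formed and two broken. C6-C8 rises to a double bond. O5-C7 rises to a double bond. C7-O1 drops to a single bond. What is left is `C/C=C/C(F)(F)F` and `O=CO`.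

How high is the barrier? The forecaster reasoned that C8 would develop partial positive character as C8-O5 lengthened. It reasoned that the trifluoromethyl group would oppose that buildup. The forecaster concluded that the barrier would stand above that of the parent case. It argued that the electronic demand of the group would add to the intrinsic cost.

What would the transition state look like? The forecaster pictured C8-O5 clearly stretched and H6 caught between C6 and O1. It expected the trifluoromethyl group to push the structure toward more synchronous and slightly later character. That push should leave C8-O5 somewhat less stretched. It should also leave the hydrogen transfer somewhat more advanced than in an unsubstituted ester. The forecaster concluded that the transition state would be central.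

I turn to the calculation. Energies are given in free energy (harmonic, 1 atm) at ωB97M-V/def2-TZVP//B3LYP-D3(BJ)/def2-SVP in the gas phase, unless something else is named, and a barrier is counted from the reactant at its lowest located minimum.

I begin with the balance between the two sides. The calculation has a 1.0 kcal/mol reaction energy in free energy (harmonic, 1 atm) between the separate, relaxed molecules of the two sides at ωB97M-V/def2-TZVP//B3LYP-D3(BJ)/def2-SVP in the gas phase.

Now the climb itself. The step costs a barrier in free energy (harmonic, 1 atm) above the reactant at its lowest located minimum at ωB97M-V/def2-TZVP//B3LYP-D3(BJ)/def2-SVP in the gas phase that comes to 51.6 kcal/mol. The blind forecast of 43.0 kcal/mol for the barrier in free energy (harmonic, 1 atm) above the reactant at its lowest located minimum at ωB97M-V/def2-TZVP//B3LYP-D3(BJ)/def2-SVP in the gas phase came out 8.6 kcal/mol too low.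

I want to see the saddle point next. It carries a single imaginary frequency of 1440i cm-1. The path has a single stage.

What moves in that mode? H6-O1 makes up 50% of the stretching of the three forming and breaking bonds in the imaginary mode, and H6-C6 makes up 49% of the stretching of the three forming and breaking bonds in the imaginary mode. C8-O5 makes up 1% of the stretching of the three forming and breaking bonds in the imaginary mode.

Now the geometry, one bond at a time. I take the carbon-oxygen bond on C8. The optimised path runs from a C8-O5 distance of 1.44 Å at the reactant end of the path to a C8-O5 distance of 1.98 Å at the transition state. The forecast of 1.95 Å for C8-O5 came out 0.03 Å too short, which counts as a hit.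

Then the hydrogen and its new partner. The path ends with an H6-O1 distance of 0.98 Å at the product end of the path, and the saddle point has an H6-O1 distance of 1.30 Å at the transition state. The forecast of 1.28 Å for H6-O1 came out 0.02 Å too short, which counts as a hit.

I check the bond that H6 leaves. It goes from an H6-C6 distance of 1.10 Å at the reactant end of the path to an H6-C6 distance of 1.32 Å at the transition state. Around C6-C8 the structure has an angle H6-C6-C8-O5 of -12° at the transition state.

Lengths are one measure, and I want a second. The charges are IAO charges and the bond orders are of Wiberg's kind, in the IAO basis, at B3LYP-D3(BJ)/def2-SVP. The two bonds that break stand at an H6-C6 bond order of 0.44 at the transition state and a C8-O5 bond order of 0.37. The new bond stands at an H6-O1 bond order of 0.37. The heavy-atom bonds of the ring show a C6-C8 bond order of 1.36, an O5-C7 bond order of 1.47 and a C7-O1 bond order of 1.46.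

Charges go atom by atom, each with its start. H6 has a charge of 0.16 e on H6 at the reactant end of the path, then a charge of 0.28 e on H6 at the transition state. O5 has a charge of -0.34 e on O5 at the reactant end of the path, then a charge of -0.44 e on O5 at the transition state.

How far has each bond come? H6-O1 has covered 46% of the way to its product bond order. H6-C6 has covered 53% of the way to its product bond order. C8-O5 has covered 60% of the way to its product bond order. On average the three forming and breaking bonds stand at 53% of their change in bond order. The blind forecast that the transition state would be central holds: the saddle point is central.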